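`CO[C:4]1=[CH:8][C@@H:3](F)[C:6]1=O>>CO[C:4](/[CH:8]=[CH:3]/F)=[C:6]=O`

`CO[C:4]1=[CH:8][C@@H:3](C2CC2)[C:6]1=O>>CO[C:4](/[CH:8]=[CH:3]/C1CC1)=[C:6]=O`

One class holds both reactions shown: taken from left to right as drawn, either one is an electrocyclic ring opening of a cyclobutenone to a vinylketene.

Both reactions share one skeleton on each side. On the left-hand side stands a four-membered carbon ring, made up of C3, C8, C4 and C6, in which C6 carries the carbonyl oxygen, C4 carries a methoxy group, C4 and C8 are joined by a double bond, and C3 bears one hydrogen and the varied group. On the right-hand side stands an open chain, with C6 and its oxygen at one end and C3 at the other. The two sides differ in the same way in both members: C6-C3 is lost and the ring is gone, C6-C4 rises to a double bond, C8-C3 rises to a double bond, and C4-C8 drops to a single bond. The one group that is changed sits on C3: a fluorine atom in the fluoro member, a cyclopropyl ring attached through one of its carbons in the cyclopropyl member. That group stands directly on an atom whose bonds change, on both sides: on the left-hand side on the ring carbon at one end of C6-C3, on the right-hand side on the chain end that is double-bonded to C8.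

The structures of reactants and products were optimised once, at B3LYP-D3(BJ)/def2-SVP, and both levels use them; reaction energies are ranked with their signs, the more negative being the lower, and not ranked at 1.0 kcal/mol or less apart; right-hand side less left-hand side, taken between the reactant and the product, each at its lowest located minimum: that is either member's reaction energy; only the level changes; the reaction energies stay electronic and in the gas phase.

At B3LYP/def2-SVP, 11.1 kcal/mol is computed as the reaction energy of the fluoro member, 7.2 kcal/mol as that of the cyclopropyl member: a difference of 3.9 kcal/mol, and the cyclopropyl member lies lower.

At B3LYP-D3(BJ)/def2-SVP the fluoro member shows a reaction energy of 11.1 kcal/mol, the cyclopropyl member one of 8.7 kcal/mol; the two differ by 2.4 kcal/mol, with the cyclopropyl member the lower.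

On paper, the cyclopropyl member's reaction forwards and the fluoro member's backwards add up to an exchange, whose energy is the cyclopropyl member's reaction energy less the fluoro member's.

Between B3LYP/def2-SVP and B3LYP-D3(BJ)/def2-SVP the shifts in reaction energy are 0.0 kcal/mol for the fluoro member, +1.5 kcal/mol for the cyclopropyl member: the difference goes from -3.9 kcal/mol to -2.4 kcal/mol, a change of 1.5 kcal/mol.

For this class the count runs over 350 pairs, which draw on 307 reactions: this change of level shifts a reaction energy by 0.6 kcal/mol and the difference within a pair by 0.4 kcal/mol, median sizes; in eight pairs out of ten the difference changes by at most 0.8 kcal/mol; 253 pairs can be ranked at B3LYP/def2-SVP, and at B3LYP-D3(BJ)/def2-SVP the ranking is unchanged in 238, reversed in none and lost, as too close, in 15; the pairs counted for the class include this pair.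

Looking ahead to the next pair of this class, estimate the difference at B3LYP-D3(BJ)/def2-SVP by the one at B3LYP/def2-SVP; eight times out of ten the two lie within 0.8 kcal/mol; the ranking is kept in 238 of 253 ranked pairs; for a single reaction energy the median shift is 0.6 kcal/mol: above a difference's 0.4 kcal/mol, yet under twice that; the counts compare one setting with the other and give no verdict on either level.

This pair: a change of 1.5 kcal/mol in the difference, outside the 0.8 kcal/mol that covers eight pairs in ten; the cyclopropyl member stays the lower member, at B3LYP/def2-SVP and at B3LYP-D3(BJ)/def2-SVP.

How often such an estimate holds was counted on some computed cases of the class; for further cases it may hold less often.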